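Start with the bonds in `OC[c:9]1nc[cH:2][n:8][n:4]1.c1ccc(C[C:6]#[CH:7])nc1>>OC[c:9]1nc[cH:2][c:6](Cc2ccccn2)[cH:7]1.[N:8]#[N:4]`: C9-C7 and C2-C6 have to form, C9-N4 and N8-C2 have to break. Partner A is `OC[c:9]1nc[cH:2][n:8][n:4]1`, which bears C2, N4, N8 and C9, and partner B is `[CH:7]#[C:6]Cc1ccccn1`, which bears C6 and C7. The step drawn here, read from left to right, is a Diels-Alder reaction of a triazine or pyridazine with an alkyne in which dinitrogen leaves in the same kinetic step. From the saddle point the path followed at this level leads down to the aromatic ring and dinitrogen and passes the bicyclic adduct's geometry without stopping at a minimum.

Now look at the reacting atoms. Partner A is a six-membered ring holding three nitrogen atoms. In that ring C9 carries the hydroxymethyl group and C2 carries a hydrogen, while N4 and N8 are bonded to each other and leave as dinitrogen. Partner B has its triple bond between C6 and C7. There C7 carries a hydrogen, and C6 carries a methylene group leading to the second ring. So you have two questions to put to the saddle point. How long are the four bonds there, and do the two new bonds move as a pair?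

At the saddle point you find lengths of 2.10 Å for C9-C7 and 2.21 Å for C2-C6 and 1.39 Å for C9-N4 and 1.38 Å for N8-C2 at the transition state. For the two ring bonds that have to go, the starting values are C9-N4 at 1.33 Å at the reactant end of the path and N8-C2 at 1.33 Å. The new bonds end up as C9-C7 at 1.40 Å at the product end of the path and C2-C6 at 1.40 Å.

How far has each bond come? For this question, the bond orders are of Wiberg's kind, in the IAO basis and the charges are IAO charges, at B3LYP-D3(BJ)/def2-SVP. C9-C7 has made 27% of its change in bond order at the transition state, and C2-C6 has made 23% of its change in bond order. C9-N4 has made 17% of its change in bond order, and N8-C2 has made 16% of its change in bond order. On average the four forming and breaking bonds stand at 21% of their change in bond order, and the transition state is early.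

What about the pairs? Along the path C9-C7 and C2-C6 change together, and along the path C9-N4 and N8-C2 change together. As for the sequence between the pairs, along the path C9-C7 changes before C9-N4, and along the path N8-C2 lags behind C2-C6. The path runs in two stages through a single transition state, with no minimum between them.

Which partner gives electrons on the way to the saddle point? Partner B has given up 0.08 e of charge at the transition state, and partner A has taken up 0.08 e of charge at the transition state. Now take the frontier orbitals of the two molecules: the gap from the HOMO of partner A to the LUMO of partner B at B3LYP-D3(BJ)/def2-SVP, 6.0 eV, is larger than the gap from the HOMO of partner B to the LUMO of partner A at B3LYP-D3(BJ)/def2-SVP, 4.5 eV.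

How high is the climb? Unless something else is named, barriers are counted from the complex of the two partners and given in electronic energy, in the gas phase, at ωB97M-V/def2-TZVP//B3LYP-D3(BJ)/def2-SVP. The climb comes out as a 28.9 kcal/mol barrier at ωB97M-V/def2-TZVP//B3LYP-D3(BJ)/def2-SVP in the gas phase, in electronic energy, above the complex of the two partners.

What does it cost to bend each partner into shape? The electronic distortion energy of partner A at B3LYP-D3(BJ)/def2-SVP in the gas phase, 23.1 kcal/mol, is larger than that of partner B, 14.2 kcal/mol. In the balance for the saddle point, the 23.1 kcal/mol of electronic energy to distort partner A, the 14.2 kcal/mol of electronic energy to distort partner B and the electronic interaction energy of -21.4 kcal/mol between them add up to the barrier of 15.9 kcal/mol in electronic energy above the separated molecules at B3LYP-D3(BJ)/def2-SVP in the gas phase.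

Where does the step end? The calculation arrives at a -94.1 kcal/mol reaction energy at ωB97M-V/def2-TZVP//B3LYP-D3(BJ)/def2-SVP in the gas phase, in electronic energy, between the minima at the two ends of the path.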